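Let us start with what is on the board: `C[C:7]#[N+:6][S-:9].O=S(=O)(c1ccc(Cl)cc1)[C:8]#[N:4]>>C[c:7]1[n:6][s:9][c:8](S(=O)(=O)c2ccc(Cl)cc2)[n:4]1`. On the left, C7 carries a methyl group and is triply bonded to N6, and N6 carries S9, with a formal plus on N6 and a formal minus on S9. In the second molecule, C8 carries the sulfonyl group, whose sulfur also bears a chlorophenyl ring, and C8 is triply bonded to the terminal N4. On the right, C7, N6, S9, C8 and N4 stand in one five-membered ring, with the methyl group still on C7 and the sulfonyl group still on C8. C7-N4 and S9-C8 are the two new bonds.

As drawn, from left to right, this step is a 1,3-dipolar cycloaddition of a nitrile sulfide to a cyano group.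

We have two open questions. How high is the saddle point on the way to that ring? And how far does that number differ from level to level? The saddle point and the minima on both sides are optimised at B3LYP-D3(BJ)/def2-SVP, and each other level is a single point on those geometries.

Unless something else is named, barriers are counted from the complex of the two partners and given in electronic energy, in the gas phase, at B3LYP-D3(BJ)/def2-SVP.

We take the shifts before the barriers, going through the other levels by method and then by basis set. To begin, going from B3LYP-D3(BJ)/def2-SVP to PBE0-D3(BJ)/def2-SVP//B3LYP-D3(BJ)/def2-SVP, in electronic energy in the gas phase, lowers the barrier, counted from the complex of the two partners, by 1.2 kcal/mol. With the same method and the other basis set, going from B3LYP-D3(BJ)/def2-SVP to PBE0-D3(BJ)/def2-TZVP//B3LYP-D3(BJ)/def2-SVP, in electronic energy in the gas phase, moves the barrier, counted from the complex of the two partners, by 0.3 kcal/mol: the two values count as about the same. Now for the next method: going from B3LYP-D3(BJ)/def2-SVP to M06-2X/6-31G(d)//B3LYP-D3(BJ)/def2-SVP, in electronic energy in the gas phase, raises the barrier, counted from the complex of the two partners, by 2.1 kcal/mol. Its second basis set comes next, and going from B3LYP-D3(BJ)/def2-SVP to M06-2X/6-311+G(d,p)//B3LYP-D3(BJ)/def2-SVP, in electronic energy in the gas phase, raises the barrier, counted from the complex of the two partners, by 1.2 kcal/mol. Finally, going from B3LYP-D3(BJ)/def2-SVP to ωB97M-V/def2-TZVP//B3LYP-D3(BJ)/def2-SVP, in electronic energy in the gas phase, raises the barrier, counted from the complex of the two partners, by 1.9 kcal/mol.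

Now we write the barriers themselves in the same order, opening with the level of the geometry. There the calculation has a barrier that comes to 2.9 kcal/mol above the complex of the two partners, in electronic energy at B3LYP-D3(BJ)/def2-SVP in the gas phase. The next line carries a barrier that comes to 1.7 kcal/mol above the complex of the two partners, in electronic energy at PBE0-D3(BJ)/def2-SVP//B3LYP-D3(BJ)/def2-SVP in the gas phase. Then comes a barrier that comes to 2.6 kcal/mol above the complex of the two partners, in electronic energy at PBE0-D3(BJ)/def2-TZVP//B3LYP-D3(BJ)/def2-SVP in the gas phase. We add a barrier that comes to 5.0 kcal/mol above the complex of the two partners, in electronic energy at M06-2X/6-31G(d)//B3LYP-D3(BJ)/def2-SVP in the gas phase. The line after that holds a barrier that comes to 4.1 kcal/mol above the complex of the two partners, in electronic energy at M06-2X/6-311+G(d,p)//B3LYP-D3(BJ)/def2-SVP in the gas phase. The last line carries a barrier that comes to 4.8 kcal/mol above the complex of the two partners, in electronic energy at ωB97M-V/def2-TZVP//B3LYP-D3(BJ)/def2-SVP in the gas phase.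

What separates the two ends of the path, from the complex to the ring? The board starts with a -53.2 kcal/mol reaction energy between the minima at the two ends of the path, in electronic energy at B3LYP-D3(BJ)/def2-SVP in the gas phase and a -63.6 kcal/mol reaction energy between the minima at the two ends of the path, in electronic energy at PBE0-D3(BJ)/def2-SVP//B3LYP-D3(BJ)/def2-SVP in the gas phase. It goes on with a -64.7 kcal/mol reaction energy between the minima at the two ends of the path, in electronic energy at PBE0-D3(BJ)/def2-TZVP//B3LYP-D3(BJ)/def2-SVP in the gas phase and a -56.2 kcal/mol reaction energy between the minima at the two ends of the path, in electronic energy at M06-2X/6-31G(d)//B3LYP-D3(BJ)/def2-SVP in the gas phase. The last two entries are a -54.6 kcal/mol reaction energy between the minima at the two ends of the path, in electronic energy at M06-2X/6-311+G(d,p)//B3LYP-D3(BJ)/def2-SVP in the gas phase and a -59.7 kcal/mol reaction energy between the minima at the two ends of the path, in electronic energy at ωB97M-V/def2-TZVP//B3LYP-D3(BJ)/def2-SVP in the gas phase.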